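Here is what the forecaster saw: `C/[C:9]([CH3:5])=[CH:7]/[CH:3]=[N:2]/c1ccccc1>>C[C:9](=[CH2:5])/[CH:7]=[CH:3]\[NH:2]c1ccccc1`. The forecaster thought of one hydrogen crossing a conjugated chain. The step drawn here, read from left to right, is a [1,5] sigmatropic shift of hydrogen from a methyl group, cis to the imine carbon and facing the lone pair of nitrogen, to the nitrogen of a 1-azadiene, giving a dienamine.

Let me read the drawing myself before I go on. C5 is a methyl carbon on C9. H5 sits on C5. The other methyl group on C9 stays a methyl group in the product. C9 is double-bonded to C7, C7 is joined to C3, and C3 is the imine carbon, double-bonded to N2. N2 carries the phenyl ring. On the product side the former H5 sits on N2. So H5-C5 breaks and H5-N2 forms. C5-C9 rises to a double bond. C9-C7 drops to a single bond. C7-C3 rises to a double bond. C3-N2 drops to a single bond. That is my bookkeeping, and I commit to it.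

Now the forecast. The forecaster pictured a pericyclic migration with no intermediate. It reasoned that the carbon-hydrogen bond would have to be largely broken at the saddle point. It expected the new bond to nitrogen to be only partly made there. It also expected the chain to give up some conjugation on reaching the cyclic geometry. The forecaster argued that nitrogen would be a better acceptor of hydrogen than carbon. It expected this to pull the barrier a little below that of a hydrocarbon shift. It guessed a value for the barrier from these opposing pulls. It expected the breaking bond to be stretched at the saddle point and the forming bond to be somewhat shorter than that. The forecaster judged that the transition state would be central, with its bonding essentially symmetric.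

Now the calculation. I take the bond that breaks. How far has the hydrogen moved away from its carbon? The optimised reactant has an H5-C5 distance of 1.10 Å at the reactant end of the path. The saddle point has an H5-C5 distance of 1.40 Å at the transition state. The forecast of 1.40 Å for H5-C5 is exactly the calculated value and counts as a hit.

Next I take the bond that forms. The product has an H5-N2 distance of 1.02 Å at the product end of the path. The saddle point has an H5-N2 distance of 1.32 Å at the transition state. The forecast of 1.30 Å for H5-N2 is 0.02 Å shorter than the calculated value and counts as a hit.

Lengths alone leave me short of a scale, so I turn to bond orders and charges. The charges are IAO charges and the bond orders are of Wiberg's kind, in the IAO basis, at B3LYP-D3(BJ)/def2-SVP. I begin with the chain. On the methyl side the transition state has C5-C9 with a bond order of 1.33 at the transition state and C9-C7 with a bond order of 1.43. On the nitrogen side it has C7-C3 with a bond order of 1.37 and C3-N2 with a bond order of 1.48.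

Then the two bonds to the moving hydrogen. In the calculation the saddle point has H5-N2 with a bond order of 0.44 and H5-C5 with a bond order of 0.44. How far along is the transfer? H5-N2 has covered 50% of the way to its product bond order. H5-C5 has covered 53% of the way to its product bond order. On average the two forming and breaking bonds stand at 52% of their change in bond order. H5-C5 and H5-N2 are about equally far along at the transition state. The blind forecast that the transition state would be central holds: the transition state is central.

What about the charges on the three atoms at the heart of the transfer? I pair each atom with itself. The moving hydrogen has a charge of 0.16 e on H5 at the reactant end of the path and a charge of 0.22 e on H5 at the transition state. The methyl carbon has a charge of -0.39 e on C5 at the reactant end of the path and a charge of -0.46 e on C5 at the transition state. The imine nitrogen has a charge of -0.28 e on N2 at the reactant end of the path and a charge of -0.25 e on N2 at the transition state.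

That leaves the energy, and I need its terms settled. Here, energies are given in electronic energy at ωB97M-V/def2-TZVP//B3LYP-D3(BJ)/def2-SVP in the gas phase, unless something else is named, and a barrier is counted from the minimum at the reactant end of the path. The path has a single stage. Between its two ends the step has a reaction energy in electronic energy between the minima at the two ends of the path at ωB97M-V/def2-TZVP//B3LYP-D3(BJ)/def2-SVP in the gas phase that comes to 2.3 kcal/mol. How high is the climb? The calculation gives a barrier of 28.9 kcal/mol in electronic energy above the minimum at the reactant end of the path at ωB97M-V/def2-TZVP//B3LYP-D3(BJ)/def2-SVP in the gas phase. The blind forecast of 32.0 kcal/mol for the barrier in electronic energy above the minimum at the reactant end of the path at ωB97M-V/def2-TZVP//B3LYP-D3(BJ)/def2-SVP in the gas phase lies 3.1 kcal/mol over the calculated value.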